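On the board stands `C[C:8]#[N+:7][O-:1].C[C@@H](Br)[CH:9]=[O:5]>>C[C@@H](Br)[C@H:9]1[O:1][N:7]=[C:8](C)[O:5]1`. We start with the bonds: C8-O5 and O1-C9 have to form, and as drawn nothing has to break outright. C8-N7 is drawn triple on the left and double on the right, and O5-C9 is drawn double on the left and single on the right. Each oxygen ends up on the carbon of the other molecule: O5 on C8, O1 on C9. N7 sits between O1 and C8 and stays bonded to both. On the left, O1 carries the formal negative charge and N7 the formal positive charge; on the right, neither has a formal charge. C8 carries a methyl group, and C9 carries a hydrogen and the carbon with the bromine and a methyl group. The product is a ring of five atoms.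

As drawn, from left to right, this step is a 1,3-dipolar cycloaddition of a nitrile oxide to a carbonyl group. Partner A is `C[C:8]#[N+:7][O-:1]`, which bears O1, N7 and C8, and partner B is `C[C@@H](Br)[CH:9]=[O:5]`, which bears O5 and C9.

How long are the two new bonds at the saddle point? The optimised structure has C8-O5 at 2.00 Å and O1-C9 at 2.04 Å at the transition state. Our yardstick is the other end, with a C8-O5 distance of 1.36 Å at the product end of the path and an O1-C9 distance of 1.42 Å. How far has each bond come? By bond order is meant the Wiberg bond order in the IAO basis, by charge the IAO charge, at B3LYP-D3(BJ)/def2-SVP. In those terms we read C8-O5 with a bond order of 0.29 at the transition state and O1-C9 with a bond order of 0.35. C8-O5 has made 27% of its change in bond order, and O1-C9 has made 36% of its change in bond order. Of the bonds already present, the same structure has C8-N7 with a bond order of 2.18, O5-C9 with a bond order of 1.57 and N7-O1 with a bond order of 1.29.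

Where between the two ends does this structure lie? On average the two forming bonds stand at 32% of their change in bond order, and the transition state is early. The path runs in one stage. What motion carries the atoms across the saddle point? The calculation finds a single imaginary frequency of 436i cm-1. In that mode, C8-O5 makes up 64% of the stretching of the two forming bonds in the imaginary mode, and O1-C9 makes up 36% of the stretching of the two forming bonds in the imaginary mode.

Which partner gives electrons? Partner A has given up 0.12 e of charge at the transition state, and partner B has taken up 0.12 e of charge at the transition state. Energies come onto the board now, and energies are given in electronic energy at ωB97M-V/def2-TZVP//B3LYP-D3(BJ)/def2-SVP in the gas phase, unless something else is named, and a barrier is counted from the separated molecules. On the orbital side, the gap from the HOMO of partner B to the LUMO of partner A at B3LYP-D3(BJ)/def2-SVP, 8.2 eV, is larger than the gap from the HOMO of partner A to the LUMO of partner B at B3LYP-D3(BJ)/def2-SVP, 5.7 eV.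

What does it cost to bend each partner into shape? The electronic distortion energy of partner A at B3LYP-D3(BJ)/def2-SVP in the gas phase, 25.5 kcal/mol, is larger than that of partner B, 9.4 kcal/mol. Against that cost stands an electronic interaction energy of -26.1 kcal/mol between the two distorted partners at the transition state at B3LYP-D3(BJ)/def2-SVP in the gas phase. The 25.5 kcal/mol of electronic energy to distort partner A, the 9.4 kcal/mol of electronic energy to distort partner B and the electronic interaction energy of -26.1 kcal/mol between them add up to the barrier of 8.8 kcal/mol in electronic energy above the separated molecules at B3LYP-D3(BJ)/def2-SVP in the gas phase.

How high is the climb, then? We arrive at a 9.3 kcal/mol barrier in electronic energy above the separated molecules at ωB97M-V/def2-TZVP//B3LYP-D3(BJ)/def2-SVP in the gas phase. And where does the step end? It ends at a reaction energy of -42.6 kcal/mol in electronic energy between the separate, relaxed molecules of the two sides at ωB97M-V/def2-TZVP//B3LYP-D3(BJ)/def2-SVP in the gas phase.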